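The methoxy member runs `CO[C:5]1=[CH:3][CH:4]=[CH:9][S:8][C:2]1(C)C>>CO[C:5](/[CH:3]=[CH:4]\[CH:9]=[S:8])=[C:2](C)C`, and the hydrogen member runs `C[C:2]1(C)[CH:5]=[CH:3][CH:4]=[CH:9][S:8]1>>C[C:2](C)=[CH:5]/[CH:3]=[CH:4]\[CH:9]=[S:8]`.

Each of the two reactions drawn here, read from left to right, is a six-electron ring opening of a 2H-thiopyran, in which the bond from sulfur to the saturated ring carbon breaks, to an open-chain thiocarbonyl compound with a cis middle double bond.

Both reactions share the same ring and the same bond changes. Each starting molecule is a six-membered ring of five carbons and one sulfur. The saturated ring carbon C2 carries two methyl groups and is bonded to S8 on one side and to C5 on the other. The ring holds two double bonds, C5-C3 and C4-C9. The one bond that breaks is S8-C2, which opens the ring, and no bond forms between atoms that were apart. The double bonds then shift along the chain: C2-C5, C3-C4 and S8-C9 each rise to a double bond, while C5-C3 and C4-C9 each drop to a single bond.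

The one change between the two is the group on C5. The methoxy member has a methoxy group there, joined through its oxygen, and the hydrogen member has a plain hydrogen. That group sits next to C2, the carbon that loses sulfur, and its own carbon C5 is an end of two bonds that change from single to double or double to single. Each product is an open chain with a thiocarbonyl end at S8. At the other end, C2 still holds its two methyl groups and is doubly bonded to C5, which keeps the methoxy group or the hydrogen.

The kind of energy and the medium stay the same throughout: electronic energy, in the gas phase; no lower barrier is named where the two lie within 1.0 kcal/mol; both members' barriers are counted from the reactant at its lowest located minimum; each structure is the one optimised at B3LYP-D3(BJ)/def2-SVP, whatever the level of its energy.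

For the methoxy member the barrier at M06-2X/def2-TZVP is 36.0 kcal/mol, for the hydrogen member it is 29.6 kcal/mol, a gap of 6.4 kcal/mol with the hydrogen member as the lower.

At ωB97M-V/def2-TZVP one finds a barrier of 37.4 kcal/mol for the methoxy member and of 30.9 kcal/mol for the hydrogen member; the gap is 6.5 kcal/mol, and the lower barrier is the hydrogen member's.

Going from M06-2X/def2-TZVP to ωB97M-V/def2-TZVP, the barrier of the methoxy member moves by +1.4 kcal/mol, that of the hydrogen member by +1.3 kcal/mol; taken as the hydrogen member's barrier less the methoxy member's, the gap is -6.4 kcal/mol at M06-2X/def2-TZVP and -6.5 kcal/mol at ωB97M-V/def2-TZVP, a move of 0.1 kcal/mol.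

Over 263 counted pairs, made of 242 reactions of this class, barriers move by 1.2 kcal/mol in the median, gaps by 0.2 kcal/mol, each taken without its sign; in eight of ten pairs the gap moves by 0.4 kcal/mol at most; the order that is called at M06-2X/def2-TZVP, in 154 pairs, stands at ωB97M-V/def2-TZVP in 148, is turned round in none and is too close to call in 6; this pair is one of those counted.

Where a further pair of the class comes in, take the gap at M06-2X/def2-TZVP as the estimate of the gap at ωB97M-V/def2-TZVP, usually to within 0.4 kcal/mol; against a gap's 0.2 kcal/mol, a barrier's own median move is 1.2 kcal/mol: twice as much or more; none of these numbers says how accurate either level is.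

Worked on this pair: a move of 0.1 kcal/mol, within the allowance of 0.4 kcal/mol; the hydrogen member has the lower barrier at M06-2X/def2-TZVP and at ωB97M-V/def2-TZVP alike: the order holds.

How often such an estimate holds was counted on some computed cases of the class; for further cases it may hold less often.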